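Groups on the reacting atoms come first, read straight off the drawing: `CCOc1cccc([C:7]#[N+:5][S-:8])c1.Cl[C:6]#[CH:4]>>CCOc1cccc(-[c:7]2[n:5][s:8][c:6](Cl)[cH:4]2)c1`.

The step drawn here, read from left to right, is a 1,3-dipolar cycloaddition of a nitrile sulfide to an alkyne.

On the left, the nitrile sulfide `CCOc1cccc([C:7]#[N+:5][S-:8])c1` has the chain C7, N5, S8, with a triple bond between C7 and N5, a formal plus on N5 and a formal minus on S8. C7 carries a benzene ring directly, and that ring has an ethoxy group meta to the carbon bearing C7. N5 has no substituent beyond its two chain neighbours, and S8 has N5 as its one bonded partner. The other molecule on the left is the alkyne `[CH:4]#[C:6]Cl`, chloroacetylene. Its C6 carries the chlorine and its C4 carries a hydrogen, the one hydrogen on any of the reacting atoms. On the right stands one molecule, `CCOc1cccc(-[c:7]2[cH:4][c:6](Cl)[s:8][n:5]2)c1`, with no formal charges. Its new five-membered ring runs C7, N5, S8, C6, C4, which makes three carbons, one nitrogen and one sulfur. Two bonds form: C7-C4 and S8-C6. The drawing marks no bond that breaks. C7-N5, triple on the left, is a ring bond on the right, and the same goes for the triple bond C4-C6. As for the pairing of ends, the hydrogen-bearing C4 is bonded to the aryl-bearing C7, and the chlorine-bearing C6 is bonded to S8.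

The energies are electronic, in the gas phase; reaction energies are differences between the separate, relaxed molecules of the two sides; both levels are run on one set of geometries, from B3LYP-D3(BJ)/def2-SVP.

From M06-2X/def2-TZVP to ωB97M-V/def2-TZVP this step's reaction energy goes from -82.9 kcal/mol to -90.0 kcal/mol; that is a shift of -7.1 kcal/mol.

Over 396 counted steps of this class, the same change of level shifts the reaction energy by -6.8 kcal/mol in the median, by -7.8 kcal/mol to -5.9 kcal/mol in eight of ten; this step, one of those counted, lies inside that span.

For a further step of this class, its reaction energy at M06-2X/def2-TZVP less 6.8 kcal/mol stands for the one at ωB97M-V/def2-TZVP, with a margin of 1.0 kcal/mol, as far as that span reaches from the median; it is the shift's spread that the margin measures: how near either level comes to the true value is another matter.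

For this step the rule yields -82.9 kcal/mol less 6.8 kcal/mol, that is -89.7 kcal/mol, where ωB97M-V/def2-TZVP gives -90.0 kcal/mol; the difference, 0.3 kcal/mol, is inside the margin.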